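The six-membered lactone `O=c1o[cH:4][c:9](-c2ccccc2)[cH:6][cH:7]1` has its ring oxygen on C4, a phenyl group on C9 and the carbonyl carbon next to C7. The alkyne `FC(F)(F)[C:8]#[CH:1]` carries a trifluoromethyl group on C8 and a hydrogen on C1. In the alkyne `Br[C:8]#[CH:1]`, a bromine takes the place of that group on C8, and everything else stays as it was. The reaction as drawn for the trifluoromethyl member is `O=c1o[cH:4][c:9](-c2ccccc2)[cH:6][cH:7]1.FC(F)(F)[C:8]#[CH:1]>>O=C1O[C@@H:4]2[C:9](c3ccccc3)=[CH:6][C@H:7]1[CH:1]=[C:8]2C(F)(F)F`. Two bonds form, C4-C8 and C7-C1, and C4 and C7 become the bridgeheads of the bicyclic lactone `O=C1O[C@@H:4]2[C:9](c3ccccc3)=[CH:6][C@H:7]1[CH:1]=[C:8]2C(F)(F)F`; the bromo member gives `O=C1O[C@@H:4]2[C:8](Br)=[CH:1][C@H:7]1[CH:6]=[C:9]2c1ccccc1`. Within the old ring, C6-C9 rises to a double bond. C7-C6 drops to a single bond, and C9-C4 drops to a single bond, while in the alkyne C1-C8 drops from a triple to a double bond. The group that varies therefore sits on an atom that gains a bond.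

The forecaster reasoned that the alkyne would play the electrophilic partner toward the ring. A substituent lowering the empty orbital of the alkyne should help the reaction. The trifluoromethyl group was expected to do this strongly and purely by induction. Bromine was thought to withdraw by induction and to donate through its lone pairs. The forecaster concluded that the trifluoromethyl member should have the lower barrier. It expected the larger size of that group on C8 to offset part of the electronic gain.

Energies are given in electronic energy at ωB97M-V/def2-TZVP//B3LYP-D3(BJ)/def2-SVP in the gas phase, unless something else is named, and a barrier is counted from the separated molecules. The blind forecast that the trifluoromethyl member would have the lower barrier holds: the barrier in electronic energy above the separated molecules at ωB97M-V/def2-TZVP//B3LYP-D3(BJ)/def2-SVP in the gas phase for the bromo member, 21.0 kcal/mol, is higher than that for the trifluoromethyl member, 17.2 kcal/mol. For the size of the difference, the blind forecast of 2.5 kcal/mol for the gap by which the trifluoromethyl member would lie below the other, both barriers taken in electronic energy above the separated molecules at ωB97M-V/def2-TZVP//B3LYP-D3(BJ)/def2-SVP in the gas phase, came out 1.3 kcal/mol too small, which counts as a hit. In the calculation, the barrier in electronic energy above the separated molecules at ωB97M-V/def2-TZVP//B3LYP-D3(BJ)/def2-SVP in the gas phase of the bromo member lies 3.8 kcal/mol above that of the trifluoromethyl member.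

Attention then goes to C4-C8, the new bond at the carbon that carries the group. By the optimised geometries, C4-C8 at the transition state of the trifluoromethyl member, 2.19 Å, is shorter than C7-C1, 2.31 Å, and C4-C8 at the transition state of the bromo member, 2.18 Å, is shorter than C7-C1, 2.35 Å. For C7-C1, at the hydrogen-bearing end of the alkyne, C7-C1 at the transition state of the bromo member, 2.35 Å, is longer than that bond at the transition state of the trifluoromethyl member, 2.31 Å. The bond orders are of Wiberg's kind, in the IAO basis, at B3LYP-D3(BJ)/def2-SVP. Across the pair, the two members are about the same in the C4-C8 distance, the mean share of their change in bond order that the two forming bonds have made and the synchronicity, all at the transition state. Within the trifluoromethyl member, C4-C8 and C7-C1 are about equally far along at the transition state of the trifluoromethyl member. As for the place of the saddle point on the path, the transition state is early in both members. At the end of the step stand the two bicyclic lactones, and the reaction energy in electronic energy between the separate, relaxed molecules of the two sides at ωB97M-V/def2-TZVP//B3LYP-D3(BJ)/def2-SVP in the gas phase for the bromo member, -46.9 kcal/mol, is higher than that for the trifluoromethyl member, -48.2 kcal/mol. With the method used for the geometries, the barrier in electronic energy above the separated molecules at B3LYP-D3(BJ)/def2-SVP in the gas phase for the bromo member, 16.6 kcal/mol, is higher than that for the trifluoromethyl member, 12.8 kcal/mol.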